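Two groups sit on the five-membered carbon ring you see here, a dimethylboryl group and an isopropyl group: `CC(C)[C:4]1=[CH:2][CH:7]=[CH:6][C@H:8]1[B:9](C)C>>CC(C)[C:4]1=[CH:8][C@H:6]([B:9](C)C)[CH:7]=[CH:2]1`. The step drawn here, read from left to right, is a [1,5]-sigmatropic shift of a boryl group around a cyclopentadiene ring. What do you read off the left-hand side? Boron, B9, sits on C8, and C8 also carries one hydrogen. C8 is the one ring carbon in the reactant that has no double bond. Its two ring neighbours are C4 and C6. C4 bears the isopropyl group and no hydrogen, and C6 bears one hydrogen. Boron has its bond to C8 and two methyl groups, three bonds in all. Which double bonds does the ring hold? There are two of them, one between C4 and C2 and the other between C6 and C7. The bond between C2 and C7 is drawn single, and C2 and C7 each carry one hydrogen.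

Now, which bonds change? Boron changes its ring carbon: B9-C8 breaks and B9-C6 forms. Its two methyl groups stay on it. In the ring, C6-C7 drops to a single bond and C2-C4 drops to a single bond. C8-C4 rises to a double bond, and C7-C2 rises to a double bond. The ring stays five-membered, and none of its carbon-carbon bonds is lost. What is new in the product, `C[B:9](C)[C@@H:6]1[CH:7]=[CH:2][C:4](C(C)C)=[CH:8]1`? C6 now bears the boryl group as well as its hydrogen, C8 bears its hydrogen alone, and the isopropyl group stays on C4.

Both barriers are electronic energies in the gas phase, counted from the reactant at its lowest located minimum, on geometries from B3LYP-D3(BJ)/def2-SVP. +0.8 kcal/mol: by so much this step's barrier moves from M06-2X/def2-TZVP, 2.3 kcal/mol, to ωB97M-V/def2-TZVP, 3.1 kcal/mol. Its class, 44 steps computed alike, has a median of +0.6 kcal/mol for that change, with eight of ten from 0.0 kcal/mol to +0.9 kcal/mol: this step lies inside that span. For a next step of this class computed alike: add the class's median to the barrier at M06-2X/def2-TZVP and allow for 0.6 kcal/mol: in eight of ten or more of these steps the sum lay that near the barrier at ωB97M-V/def2-TZVP. For this step the sum is 2.9 kcal/mol and the barrier at ωB97M-V/def2-TZVP 3.1 kcal/mol: 0.2 kcal/mol apart, within the allowance; without the median added the miss is 0.8 kcal/mol; this step is one of the 44 steps counted.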